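In `C[C:4]#[N+:8][N-:7]/[CH:1]=[N:9]/c1cccc(C#N)c1>>C[c:4]1[n:8][n:7][cH:1][n:9]1-c1cccc(C#N)c1`, the one bond to make is C4-N9, and the drawing shows none broken outright. The rest of the work is a reshuffling of the bonds along the chain. Read that chain from the carbon that carries the methyl group: C4, N8, N7, C1, N9. Its two ends are C4 and N9, so joining them closes a ring. On the left, C4-N8 is drawn as a triple bond, N8 carries a plus charge and N7 a minus charge. On the right, both of those charges are gone and C4-N8 is a ring bond. C1-N9 drops to a single bond. N7-C1 rises to a double bond. The aryl ring stays on N9, and its cyano group is drawn alike on both sides.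

The step drawn here, read from left to right, is a ring closure of an N-imidoyl nitrile imine to a 4H-1,2,4-triazole.

Someone planning around this step wants one number for the barrier, yet a single saddle point can carry several correct ones. How high is the climb? From what point is it counted? Does the figure move when the energy method changes?

The setting, unless another is named: electronic energy, ωB97M-V/def2-TZVP//B3LYP-D3(BJ)/def2-SVP, the gas phase, with a barrier measured from the reactant at its lowest located minimum. For this ring closure, the calculation arrives at a barrier of 5.1 kcal/mol above the reactant at its lowest located minimum, in electronic energy at ωB97M-V/def2-TZVP//B3LYP-D3(BJ)/def2-SVP in the gas phase.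

Now the starting point. One molecule stands on the left, and it closes on itself. The path also has a starting point of its own, the minimum at its reactant end. Counted from that point, the step has a barrier of 5.1 kcal/mol above the minimum at the reactant end of the path, in electronic energy at ωB97M-V/def2-TZVP//B3LYP-D3(BJ)/def2-SVP in the gas phase.

Next comes the method, with the structures left as they are. Level after level on the same structures (the saddle point and the minima on both sides, from B3LYP-D3(BJ)/def2-SVP), the barrier in electronic energy above the reactant at its lowest located minimum in the gas phase reads 6.4 kcal/mol at B3LYP-D3(BJ)/def2-SVP, 6.8 kcal/mol at M06-2X/6-311+G(d,p), 7.5 kcal/mol at M06-2X/def2-TZVP, 6.4 kcal/mol at ωB97X-D/def2-TZVP and 5.1 kcal/mol at ωB97M-V/def2-TZVP.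

Those figures can also be set one at a time against the level that produced the geometries. Taking the pairs in turn, going from B3LYP-D3(BJ)/def2-SVP to M06-2X/6-311+G(d,p)//B3LYP-D3(BJ)/def2-SVP, in electronic energy in the gas phase, moves the barrier, counted from the reactant at its lowest located minimum, by 0.4 kcal/mol: the two values count as about the same. The next pair tells its own story: going from B3LYP-D3(BJ)/def2-SVP to M06-2X/def2-TZVP//B3LYP-D3(BJ)/def2-SVP, in electronic energy in the gas phase, raises the barrier, counted from the reactant at its lowest located minimum, by 1.1 kcal/mol. For the remaining pair, going from B3LYP-D3(BJ)/def2-SVP to ωB97X-D/def2-TZVP//B3LYP-D3(BJ)/def2-SVP, in electronic energy in the gas phase, moves the barrier, counted from the reactant at its lowest located minimum, by 0.0 kcal/mol: the two values count as about the same.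

Where does the step lead? It leads to `Cc1nncn1-c1cccc(C#N)c1`, a five-membered ring with the methyl group and the aryl ring on neighbouring ring atoms.

The step has a -53.5 kcal/mol reaction energy between the minima at the two ends of the path, in electronic energy at ωB97M-V/def2-TZVP//B3LYP-D3(BJ)/def2-SVP in the gas phase.

The path also shows a -45.9 kcal/mol reaction energy between the minima at the two ends of the path, in electronic energy at B3LYP-D3(BJ)/def2-SVP in the gas phase.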